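In `C[C:8](C)=[N+:5]=[N-:2].CO[C:1](C)=[CH2:4]>>CO[C@:1]1(C)[C:8](C)(C)[N:5]=[N:2][CH2:4]1` two new bonds have to be made, C8-C1 and N2-C4, and nothing has to break outright: C8-N5 drops to a single bond and C1-C4 drops to a single bond. Start with the diazo compound `C[C:8](C)=[N+:5]=[N-:2]`. C8 carries two methyl groups and is double-bonded to N5, N5 carries the formal plus charge, and N2 at the open end of the chain carries the formal minus charge. N5 and N2 are joined by a double bond as drawn, and the product still shows a double bond between them. The enol ether `[CH2:4]=[C:1](C)OC` brings C1 and C4. C1 carries a methoxy group and a methyl group, and C4 is the methylene end of the double bond.

Now read the product `CO[C@@:1]1(C)[CH2:4][N:2]=[N:5][C:8]1(C)C`. It is a five-membered ring with the atoms in the order C1, C8, N5, N2, C4. C8 has joined the carbon bearing the methoxy group, and N2 has joined the methylene end. Counted by atoms, the diazo compound gives three to the ring and the enol ether gives two. Neither C1 nor C8 bears a hydrogen in the product, and the two are neighbours in the ring. C1 has four different groups on it, a methoxy group, a methyl group, C8 and C4, and the drawing gives it a set configuration. The methoxy group and the three methyl groups on carbon ride along unchanged, so the whole job comes down to five atoms: C8, N5, N2, C4 and C1. At the transition state these reacting atoms form a ring of five atoms, and both new bonds are made in the same step. How high is that saddle point?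

Each number in a solvent rests on single points at the gas-phase geometries, in electronic energy at B3LYP-D3(BJ)/def2-SVP, and is set against the gas phase; the barrier is counted from the complex of the two partners; up to 0.5 kcal/mol counts as about the same. For this ring closure the calculation gives a barrier of 23.0 kcal/mol in the gas phase. With the conductor-like model, acetonitrile raises the barrier by 0.2 kcal/mol; toluene raises it by 0.1 kcal/mol: both count as about the same as in the gas phase. With SMD, acetonitrile raises the barrier by 0.1 kcal/mol; toluene raises it by 0.1 kcal/mol: both count as about the same as in the gas phase. For each solvent the two continuum models, the conductor-like one and SMD, give barriers within 0.5 kcal/mol of each other. The charges are IAO charges. The labelled atoms are C8, N5 and N2 of the diazo compound and C1 and C4 of the enol ether: C8-C1 forms, N2-C4 forms, C8-N5 drops to a single bond, C1-C4 drops to a single bond, and N5-N2 is drawn double on both sides of the arrow. The labelled atoms bear 0.34 e less charge, whatever its sign, at the transition state than at the reactant end of the path. Take 100 steps computed alike whose labelled atoms bear over 0.10 e less charge, signs aside, at the transition state: acetonitrile in the conductor-like model lowers the barrier in 31 of them, leaves it about the same in 35 and raises it in 34; this step is among the 35 with about the same barrier; in SMD acetonitrile leaves this step's barrier about the same.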